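`O=c1o[cH:3][c:7](C(F)(F)F)[cH:2][cH:6]1.c1coc([C:8]#[CH:5])c1>>O=C1O[C@H:3]2[C:7](C(F)(F)F)=[CH:2][C@@H:6]1[CH:5]=[C:8]2c1ccco1`

`O=c1o[cH:3][c:7](C(F)(F)F)[cH:2][cH:6]1.O=[N+]([O-])c1ccc([C:8]#[CH:5])cc1>>O=C1O[C@H:3]2[C:7](C(F)(F)F)=[CH:2][C@@H:6]1[CH:5]=[C:8]2c1ccc([N+](=O)[O-])cc1`

The two reactions shown share their class: either one, taken from left to right as drawn, is a Diels-Alder reaction of a 2-pyrone with an alkyne.

One group separates the two structures: the group on C8 is 2-furyl in the 2-furyl member and 4-nitrophenyl in the 4-nitrophenyl member. On the left-hand side of each reaction stand two separate molecules. One is a six-membered pyrone ring with a ring oxygen, a carbonyl carbon beside that oxygen and a trifluoromethyl group; this molecule is identical in the two members. The other is a terminal alkyne with the changed group at one end and a hydrogen at the other. On the right-hand side stands one bicyclic lactone that holds the atoms of both partners. In the pyrone, C3 is bonded to the ring oxygen, C6 to the carbonyl carbon, and the trifluoromethyl group stands on C7, between C3 and C2. The alkyne carbons are C5, which bears the hydrogen, and C8. The right-hand side has two bonds that the left-hand side lacks: C6-C5 and C3-C8. No link between two atoms is gone. C6-C2 and C7-C3 each drops to a single bond, C2-C7 rises to a double bond, and C5-C8, a triple bond on the left-hand side, is a double bond on the right-hand side. On both sides the changed group sits directly on C8, an atom whose bonds change.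

Two reaction energies within 1.0 kcal/mol of each other are too close to call; otherwise the more negative one is named as the lower; the four reaction energies are electronic energies, computed for the gas phase; reactants and products keep the structures optimised at B3LYP-D3(BJ)/def2-SVP, at whichever level their energy is computed; for both members the reaction energy is taken between the separate, relaxed molecules of the two sides, right-hand side less left-hand side.

At M06-2X/def2-TZVP, -37.6 kcal/mol is computed as the reaction energy of the 2-furyl member, -34.8 kcal/mol as that of the 4-nitrophenyl member: the 2-furyl member is lower in reaction energy by 2.8 kcal/mol.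

The 2-furyl member's reaction energy at ωB97M-V/def2-TZVP amounts to -42.4 kcal/mol, the 4-nitrophenyl member's to -40.0 kcal/mol; the two differ by 2.4 kcal/mol, with the 2-furyl member the lower.

Subtracting the 2-furyl member's reaction energy from the 4-nitrophenyl member's gives the energy of a formal exchange: the 4-nitrophenyl member's reaction forwards, the 2-furyl member's backwards.

The 2-furyl member's reaction energy shifts by -4.8 kcal/mol between M06-2X/def2-TZVP and ωB97M-V/def2-TZVP; the 4-nitrophenyl member's shifts by -5.2 kcal/mol: the difference goes from +2.8 kcal/mol to +2.4 kcal/mol, a change of 0.4 kcal/mol.

From 315 reactions of this class 533 pairs were formed and counted: by size, reaction energies shift by 4.8 kcal/mol in the median and differences change by 0.5 kcal/mol; eight in ten differences change by no more than 0.8 kcal/mol; a lower member can be named at M06-2X/def2-TZVP in 421 pairs: at ωB97M-V/def2-TZVP the same member is lower in 389, the other in none, and the call is too close in 32; this pair was itself counted.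

If a further pair from the class is to be judged, the difference at M06-2X/def2-TZVP serves as the estimate at ωB97M-V/def2-TZVP, to within 0.8 kcal/mol eight times out of ten; the ranking is kept in 389 of 421 ranked pairs; the 0.5 kcal/mol of a difference compares with 4.8 kcal/mol for a reaction energy on its own: at least double; the 0.8 kcal/mol reflects how the differences scatter, not how accurate either level is.

Held against that rule, this pair's difference changes by 0.4 kcal/mol, within the rule's 0.8 kcal/mol; the 2-furyl member stays the lower member, at M06-2X/def2-TZVP and at ωB97M-V/def2-TZVP.

How often such an estimate holds was counted on some computed cases of the class; for further cases it may hold less often.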